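The forecaster thought at once of a ring that would have to give up a lot. I keep that thought and read the structures myself. The reactant is `C[C:4]1=[CH:8]N[C:2](=O)[NH:5]C1`, a six-membered ring. The product is `C[C@@:4]1([C@H:8]2N[C:2]2=O)C[NH:5]1`, with two three-membered rings joined by a single bond. I list the changes. N5-C2 breaks. N5-C4 forms. C2-C8 forms. The double bond C4-C8 drops to a single bond. The four reacting atoms make a ring of four at the saddle point.

Now the forecaster's reasoning. The forecaster reasoned that the reactant is stabilised by conjugation in its urea unit. It reasoned that the conjugation of C8 with its neighbouring nitrogen would be destroyed as well. The forecaster judged the small lactam ring of the product to be an electronically unhappy ring type, so the product should stand high above the reactant. The forecaster pictured a highly distorted arrangement in which N5 would have to reach C4 while C2 would have to reach C8. The forecaster held that the methyl group on C4 would offer no electronic help. The forecaster concluded that the transition state should look like the product. It expected both forming bonds to be fairly short there. It expected the barrier to lie only somewhat above the overall energy rise.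

I turn to the geometry. The calculation gives a saddle point with C2-C8 at 1.62 Å and N5-C4 at 1.99 Å and N5-C2 at 2.03 Å at the transition state. Of the two bonds at nitrogen, N5-C2 at the transition state, 2.03 Å, is longer than N5-C4, 1.99 Å.

I want bond orders next, and a convention comes with them: by bond order is meant the Wiberg bond order in the IAO basis, by charge the IAO charge, at B3LYP-D3(BJ)/def2-SVP on the data set's geometries. The calculation gives a C2-C8 bond order of 0.62 at the transition state and an N5-C4 bond order of 0.46. The bond that breaks is left with an N5-C2 bond order of 0.38. The former double bond shows a C4-C8 bond order of 1.17. On how far each has come: C2-C8 has made 68% of its change in bond order, and N5-C4 has made 48% of its change in bond order. For the breaking bond, N5-C2 has made 68% of its change in bond order. As an average, the three forming and breaking bonds have made 61% of their change in bond order on average.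

Now the energies. I fix the convention: the level is B3LYP-D3/TZVP in the gas phase and the energies are given in electronic energy, unless something else is named; a barrier is counted from the reactant as the data set optimised it on its own. The energies are the RGD1 data set's own, at B3LYP-D3/TZVP; the set assigned the saddle point to this reaction with a trained classifier and reports no path followed from it at a DFT level; bond orders and charges are ours, at B3LYP-D3(BJ)/def2-SVP on the data set's geometries. How high is the saddle point? The calculation gives a barrier of 114.0 kcal/mol in electronic energy at B3LYP-D3/TZVP in the gas phase (above the reactant as the data set optimised it on its own). Where does the product stand? The calculation gives a reaction energy of 69.8 kcal/mol in electronic energy at B3LYP-D3/TZVP in the gas phase (between the molecules of the two sides, each as the data set optimised it on its own). For the way back it gives a reverse barrier of 44.3 kcal/mol in electronic energy at B3LYP-D3/TZVP in the gas phase (above the product as the data set optimised it on its own).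

I go through the guesses one by one. On the height: the blind forecast of 75.0 kcal/mol for the barrier in electronic energy at B3LYP-D3/TZVP in the gas phase (above the reactant as the data set optimised it on its own) came out 39.0 kcal/mol too low. On the look of the saddle point: the blind forecast that the transition state would be late holds: the transition state is late. On the new carbon-carbon bond: the blind forecast of 2.05 Å for C2-C8 at the transition state came out 0.43 Å too long. On the new carbon-nitrogen bond: the forecast of 2.00 Å for N5-C4 came out 0.01 Å too long, which counts as a hit.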